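`O=[C:9]=[CH:7]Cl.CC(C)[CH:6]=[O:8]>>CC(C)[C@H:6]1[C@@H:7](Cl)[C:9](=O)[O:8]1`

`O=[C:9]=[CH:7]Cl.COC(=O)[CH:6]=[O:8]>>COC(=O)[C@H:6]1[C@@H:7](Cl)[C:9](=O)[O:8]1`

As drawn, from left to right, either reaction is a [2+2] cycloaddition of a ketene with a carbonyl compound to a beta-lactone.

The single change between the two drawings is the group on C6: an isopropyl group in the isopropyl member, a methoxycarbonyl group in the methoxycarbonyl member. The ketene partner is the same molecule in both, chloroketene. Its C9 is double-bonded to an oxygen and to C7, and C7 carries a hydrogen and the chlorine. The other partner is an aldehyde, with C6 double-bonded to O8 and carrying one hydrogen. In the isopropyl member that aldehyde is isobutyraldehyde. In the methoxycarbonyl member it is methyl glyoxylate, where C6 is bonded straight to the ester carbonyl carbon. In both reactions, two bonds form: C7-C6 and C9-O8. C7-C9 drops to a single bond, and so does C6-O8. The changed group therefore stands directly on a reacting atom, one that gains a bond. Each product is a four-membered ring made of C6, C7, C9 and O8. C9 keeps its carbonyl oxygen outside the ring, C7 keeps its chlorine and hydrogen, and C6 keeps its hydrogen and the isopropyl or methoxycarbonyl group.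

Either member's barrier starts from the separated molecules; every barrier below is an electronic energy at B3LYP-D3(BJ)/def2-SVP; both media use one set of geometries, optimised in the gas phase; a gap is called only where it is larger than 1.0 kcal/mol. In the gas phase one finds a barrier of 13.3 kcal/mol for the isopropyl member and of 11.2 kcal/mol for the methoxycarbonyl member: the two lie 2.1 kcal/mol apart, and the methoxycarbonyl member has the lower barrier. In a conductor-like polarizable continuum model of toluene, the isopropyl member has a barrier of 13.7 kcal/mol and the methoxycarbonyl member one of 12.0 kcal/mol: the methoxycarbonyl member has the lower barrier, by 1.7 kcal/mol. The isopropyl member's barrier moves by +0.4 kcal/mol from the gas phase to the conductor-like model of toluene, the methoxycarbonyl member's by +0.8 kcal/mol; the gap, the methoxycarbonyl member's barrier less the isopropyl member's, goes from -2.1 kcal/mol to -1.7 kcal/mol: a move of 0.4 kcal/mol. Among 458 counted pairs that 356 reactions of the class form, barriers move by 0.5 kcal/mol in the median, gaps by 0.3 kcal/mol, each taken without its sign; in eight of ten pairs the gap moves by 0.7 kcal/mol at most; where the gap is called in the gas phase, in 335 pairs, the order holds in the conductor-like model of toluene in 318, turns in none and is too close to call in 17; the count takes in this pair too. Turning to a further pair of the class, the gap in the conductor-like model of toluene is estimated as the gap in the gas phase, plus or minus 0.7 kcal/mol in eight cases of ten; a single barrier moves further, though by less than twice as much: 0.5 kcal/mol in the median against 0.3 kcal/mol; what is counted is what the change of medium does to a pair's gap, not the error of the continuum model. Here the gap moves by 0.4 kcal/mol, which is within the allowance of 0.7 kcal/mol; and the order stands: the lower barrier is the methoxycarbonyl member's in the gas phase and in the conductor-like model of toluene.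

How often such an estimate holds was counted on some computed cases of the class; for further cases it may hold less often.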